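`C[C@@:6]1([CH:3]=O)[CH:5]=[CH:9][CH:7]=[C:2]1C(F)F`

Today you have one bond to make, C3-C5, and one bond to break, C3-C6, and this is the reaction that holds them: `C[C@@:6]1([CH:3]=O)[CH:5]=[CH:9][CH:7]=[C:2]1C(F)F>>C[C:6]1=[C:2](C(F)F)[CH:7]=[CH:9][C@H:5]1[CH:3]=O`. Read the left side with me. The molecule is built on a five-membered ring. Going round it you meet C6, C5, C9, C7 and C2. C6 carries a methyl group and an aldehyde group, whose carbon is C3, and C2 carries a difluoromethyl group. The double bonds of the ring lie between C5 and C9 and between C7 and C2.

Now read the right side the same way. C3 is bonded to C5, which keeps its hydrogen, and C3 has brought its oxygen and its own hydrogen along. C6 keeps its methyl group and C2 keeps its difluoromethyl group. C5 and C6 are neighbours in the ring, so C3 moves to the next ring atom. Look at what the ring has to do in the same step: C5-C9 drops to a single bond, C7-C2 drops to a single bond, C6-C2 rises to a double bond and C9-C7 rises to a double bond.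

The step drawn here, read from left to right, is a [1,5]-sigmatropic shift of an acyl group around a cyclopentadiene ring.

You have the structures, so let us set out the conventions for the walk along the path. The level is B3LYP-D3(BJ)/def2-SVP in the gas phase and the energies are given in electronic energy, unless something else is named; a barrier is counted from the minimum at the reactant end of the path. The bond orders are of Wiberg's kind, in the IAO basis.

Keep your eye on C3 and on its distances to C5 and C6. In the calculation, 25% into the stretch of the path in which the bonds change, the electronic energy at B3LYP-D3(BJ)/def2-SVP in the gas phase stands at 8.2 kcal/mol above the minimum at the reactant end of the path; C3-C5 is 2.10 Å long (bond order 0.16), C3-C6 is 1.66 Å long (0.75).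

Where does the transition state lie? The transition state comes at 42% of the stretch of the path in which the bonds change.

How high is that point? The computed answer is a barrier in electronic energy above the minimum at the reactant end of the path at B3LYP-D3(BJ)/def2-SVP in the gas phase that comes to 14.7 kcal/mol. Beside it stands a barrier in electronic energy above the minimum at the reactant end of the path at ωB97M-V/def2-TZVP//B3LYP-D3(BJ)/def2-SVP in the gas phase that comes to 14.7 kcal/mol.

How far have the bond changes come there? Judged by how far the bond changes have come at the transition state, 51% on average (under 40% early, over 60% late), the transition state is central; the per cent of the stretch says where it lies on the way, which is another measure.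

Along the path the bonds change in one stage.

Now look again at C3-C5 and C3-C6. Next, 74% into the stretch of the path in which the bonds change, the electronic energy at B3LYP-D3(BJ)/def2-SVP in the gas phase stands at 6.1 kcal/mol above the minimum at the reactant end of the path; C3-C5 is 1.59 Å long (bond order 0.84), C3-C6 is 2.20 Å long (0.10). At 74% of that stretch the path is not yet at its end: the energy there lies 4.5 kcal/mol above the minimum at the product end of the path. The calculation gives a 1.6 kcal/mol reaction energy in electronic energy between the minima at the two ends of the path at B3LYP-D3(BJ)/def2-SVP in the gas phase.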